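A forecaster working from the drawn structures alone could see the two reactants, the bonds that change and the setting of the calculation; it could see no energy, no length and no charge. The reaction as drawn is `CC1(C)N=C(c2ccccc2)C(=O)N1[C@@H]1C(=O)N2[C@@H]1[S@+]([O-])C(C)(C)[C@@H]2[C:6](=O)[O-:9].C[CH2:8][Br:3]>>CC1(C)N=C(c2ccccc2)C(=O)N1[C@@H]1C(=O)N2[C@@H]1[S@+]([O-])C(C)(C)[C@@H]2[C:6](=O)[O:9][CH2:8]C.[Br-:3]`. As drawn, the step is an SN2 attack on an alkyl halide by a carboxylate. In the substrate the carboxylate group, C6 with O9 as its charged oxygen, is bonded to a five-membered ring that holds a sulfur atom bearing an oxygen. That ring is fused to a four-membered lactam ring, and a further five-membered ring carries a phenyl group. In the bromoethane, C8 carries Br3. As drawn, O9-C8 forms and C8-Br3 breaks.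

The forecaster pictured O9 attacking C8 from the back, with bromide leaving on the opposite side in one step. It reasoned that the bare carboxylate would be a strong nucleophile. It expected delocalization over the oxygen atoms and the nearby polar groups of the framework to temper that strength. The methyl group on C8 should add to the barrier. Losing the weak contacts that hold the two reactants together should add to it as well. The forecaster concluded with one figure for the barrier from these effects. Forming the ester and losing bromide should release energy because bromide is a very stable anion, so the saddle point should come early. The forecaster expected C8-Br3 to be stretched and O9-C8 to remain long compared with its final length, and it guessed one length for each.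

Both energies and geometries rest on OrbMol v2, which is a neural network potential. Gas-phase free energy (low modes after Grimme, 298 K, 1 atm) is meant, counted from the two partners' complex, unless said otherwise. For the displacement the computation yields a barrier that comes to 18.7 kcal/mol. The blind guess of 19.0 kcal/mol for the barrier lies 0.3 kcal/mol over the calculated value. The path began from one starting conformer.

GFN2-xTB supplied charges and Wiberg bond orders. The substrate has given up charge at the saddle point, and the bromoethane has taken up charge at the transition state. Inside the carboxylate group the calculation gives a C6-O9 bond order of 1.40 in the transition structure. The bond to bromine shows C8-Br3 of length 1.97 Å at the reactant end of the path and C8-Br3 measuring 2.46 Å at the saddle point. The guess of 2.36 Å for C8-Br3 is 0.10 Å shorter than the calculated value. The two bonds named in the drawing carry a C8-Br3 bond order of 0.54 and an O9-C8 bond order of 0.30. The new bond to oxygen has O9-C8 measuring 1.45 Å at the product end and O9-C8 measuring 2.04 Å in the transition state. The forecast of 2.05 Å for O9-C8 is 0.01 Å longer than the calculated value. The potential approximates ωB97M-V with def2-TZVPD.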